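A: Take the groups on the reacting atoms of `C[S@:9](=[O:5])[CH2:4][CH2:8]c1ccc(OC(F)(F)F)cc1>>C[S:9][OH:5].FC(F)(F)Oc1ccc([CH:8]=[CH2:4])cc1`. S9 carries a methyl group and O5, C4 is a methylene joined to S9 and C8, and C8 carries H8 and a benzene ring with a trifluoromethoxy group in the para position.

B: And which bonds change?

A: H8-O5 forms, while H8-C8 and C4-S9 break, C8-C4 rises to a double bond, and S9-O5 drops to a single bond. The step drawn here, read from left to right, is a sulfoxide syn elimination.

B: What would one expect from those structures alone?

A: The forecaster reasoned that the ring would stabilise the breaking bond at the benzylic carbon. It reasoned that the barrier should therefore sit below that of a plain dialkyl sulfoxide. The forecaster judged the trifluoromethoxy group a small perturbation. The forecaster reasoned that trading the carbon-sulfur and carbon-hydrogen bonds for an oxygen-hydrogen bond and a pi bond would cost energy. It reasoned that conjugation in the styrene product would offset part of that cost, so the reaction energy should be positive.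

B: How high is the saddle point?

A: Unless something else is named, an energy here is an electronic energy at ωB97M-V/def2-TZVP on geometries from B3LYP-D3(BJ)/def2-SVP in the gas phase, and a barrier is counted from the reactant at its lowest located minimum. The calculation gives a barrier in electronic energy above the reactant at its lowest located minimum at ωB97M-V/def2-TZVP//B3LYP-D3(BJ)/def2-SVP in the gas phase that comes to 34.8 kcal/mol. The blind forecast of 29.0 kcal/mol for the barrier in electronic energy above the reactant at its lowest located minimum at ωB97M-V/def2-TZVP//B3LYP-D3(BJ)/def2-SVP in the gas phase came out 5.8 kcal/mol too low.

B: Does that number depend on the method?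

A: The barrier in electronic energy above the reactant at its lowest located minimum in the gas phase, always with the saddle point and the minima on both sides as optimised at B3LYP-D3(BJ)/def2-SVP, comes to 23.7 kcal/mol at B3LYP-D3(BJ)/def2-SVP, 27.3 kcal/mol at B3LYP/6-31G(d), 33.1 kcal/mol at M06-2X/def2-TZVP, 27.9 kcal/mol at ωB97X-D/def2-SVP and 34.8 kcal/mol at ωB97M-V/def2-TZVP.

B: And measured from the level of the geometry?

A: In electronic energy in the gas phase, the change from B3LYP-D3(BJ)/def2-SVP to B3LYP/6-31G(d)//B3LYP-D3(BJ)/def2-SVP raises the barrier, counted from the reactant at its lowest located minimum, by 3.6 kcal/mol. Next, in electronic energy in the gas phase, the change from B3LYP-D3(BJ)/def2-SVP to ωB97X-D/def2-SVP//B3LYP-D3(BJ)/def2-SVP raises the barrier, counted from the reactant at its lowest located minimum, by 4.2 kcal/mol. Then, in electronic energy in the gas phase, the change from B3LYP-D3(BJ)/def2-SVP to M06-2X/def2-TZVP//B3LYP-D3(BJ)/def2-SVP raises the barrier, counted from the reactant at its lowest located minimum, by 9.4 kcal/mol.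

B: What about a surrounding continuum?

A: Going from the gas phase to a conductor-like polarizable continuum model of acetonitrile at B3LYP-D3(BJ)/def2-SVP, in electronic energy, raises the barrier, counted from the reactant at its lowest located minimum, by 2.1 kcal/mol. Next, going from the gas phase to the SMD (solvation model based on density) continuum model of acetonitrile at B3LYP-D3(BJ)/def2-SVP, in electronic energy, raises the barrier, counted from the reactant at its lowest located minimum, by 1.1 kcal/mol. Then, going from the gas phase to a conductor-like polarizable continuum model of toluene at B3LYP-D3(BJ)/def2-SVP, in electronic energy, raises the barrier, counted from the reactant at its lowest located minimum, by 1.1 kcal/mol. Finally, going from the gas phase to the SMD (solvation model based on density) continuum model of toluene at B3LYP-D3(BJ)/def2-SVP, in electronic energy, moves the barrier, counted from the reactant at its lowest located minimum, by 0.6 kcal/mol, which counts as about the same.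

B: Where does the step lead?

A: The path carries a 0.3 kcal/mol reaction energy in electronic energy between the minima at the two ends of the path at B3LYP-D3(BJ)/def2-SVP in the gas phase. It also carries a 9.7 kcal/mol reaction energy in electronic energy between the minima at the two ends of the path at ωB97M-V/def2-TZVP//B3LYP-D3(BJ)/def2-SVP in the gas phase. Full separation brings an 18.1 kcal/mol reaction energy in electronic energy between the separate, relaxed molecules of the two sides at ωB97M-V/def2-TZVP//B3LYP-D3(BJ)/def2-SVP in the gas phase. The blind forecast of 12.0 kcal/mol for the reaction energy in electronic energy between the separate, relaxed molecules of the two sides at ωB97M-V/def2-TZVP//B3LYP-D3(BJ)/def2-SVP in the gas phase came out 6.1 kcal/mol too low.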